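Bonds to make, read off `C1CC1[N+:9](=[CH2:4])[O-:8].O=C1OC[CH:2]=[CH:6]1>>O=C1OC[C@@H:2]2[O:8][N:9](C3CC3)[CH2:4][C@H:6]12`: C4-C6 and O8-C2. As drawn, from left to right, this step is a 1,3-dipolar cycloaddition of a nitrone to an alkene. The dipole is `[CH2:4]=[N+:9]([O-:8])C1CC1`, a nitrone whose C4 is a methylene end, double-bonded to N9. N9 carries the formal plus charge and a cyclopropyl group; O8 carries the formal minus charge. The alkene partner is `O=C1[CH:6]=[CH:2]CO1`, a five-membered unsaturated lactone with its double bond between C2 and C6. C6 is joined to the carbonyl carbon of the ester group, and C2 to the ring methylene carbon, the one bonded to the ring oxygen. Each alkene carbon bears one hydrogen. C4-C6 forms and O8-C2 forms; C4-N9 drops to a single bond, and C6-C2 drops to a single bond. In `O=C1OC[C@@H:2]2[O:8][N:9](C3CC3)[CH2:4][C@H:6]12` a new five-membered ring runs C2, O8, N9, C4, C6, and it shares C6-C2 with the lactone ring. N9 is neutral there, and the drawing gives C2 and C6 defined stereochemistry. At the saddle point the reacting atoms form a ring of five atoms, endo: the rest of the alkene's ring points to the side of N9. The structures are the gas-phase ones throughout, and a solvent model is laid on them in single-point calculations; every barrier here is an electronic energy at B3LYP-D3(BJ)/def2-SVP; each barrier stands above the separated molecules. This step's barrier stands at 5.8 kcal/mol in the gas phase and at 9.4 kcal/mol in a conductor-like polarizable continuum model of acetonitrile: a change of +3.6 kcal/mol. With 489 steps of this class counted, the shifts centre on a median of +3.0 kcal/mol, with eight of ten inside +1.6 kcal/mol to +4.4 kcal/mol; this step, itself counted, lies within that span. As for a further step of this class, the class's rule gives that step's barrier in the conductor-like model of acetonitrile as the one in the gas phase plus 3.0 kcal/mol; the margin on that is 1.4 kcal/mol, the farthest that the span runs from its median; the margin takes up the spread of the shift: how near a continuum model comes to a real solvent is another matter. Worked through for this step, 5.8 kcal/mol plus 3.0 kcal/mol equals 8.8 kcal/mol; the barrier computed in the conductor-like model of acetonitrile is 9.4 kcal/mol, and that leaves 0.6 kcal/mol, inside the margin; had nothing been added, 3.6 kcal/mol would lie between the two.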